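Question: which bonds change when `C[C@H](O)[C@@](C)(N)C#N` splits into `C/C=C(/C)N` and `N#CO`, what does the saddle point look like, and how high is the barrier?

Read the labelled reaction, `C[C@H:3]([OH:5])[C@@:2](C)(N)[C:1]#N>>C/[CH:3]=[C:2](/C)N.N#[C:1][OH:5]`. C2 carries a methyl group, an amino group and the cyano carbon C1. Its neighbour C3 carries a methyl group, a hydrogen and the hydroxyl oxygen O5. In the products O5 sits on C1, and C2 and C3 are joined by a double bond. So O5-C1 forms, C2-C1 breaks and C3-O5 breaks, and C2-C3 rises to a double bond. The reacting atoms C1, C2, C3 and O5 form a ring of four atoms at the transition state.

From the structures alone, the forecaster reasoned that a four-membered elimination in a neutral molecule would break two single bonds for scant return from the new ones, so the barrier should be very high. The forecaster argued that the lone pair of the amino group could support positive charge on C2, and that the cyano group would therefore depart readily. Loss of the hydroxyl group from C3 was thought to be the poorer option, since the forecaster judged it a bad leaving group next to a carbon bearing a cyano group. The forecaster concluded that C2-C1 should be the further along of the two breaking bonds at the saddle point and strongly stretched, and that C3-O5 would be stretched too, though to a smaller degree.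

The energies are electronic energies at B3LYP-D3/TZVP in the gas phase, each side as the set optimised it, each molecule on its own: the energies and the saddle point come from the RGD1 data set, which assigned the saddle point to this reaction with a trained classifier and reports no path followed from it at a DFT level. Ours are the bond orders (Wiberg, IAO basis) and the IAO charges, at B3LYP-D3(BJ)/def2-SVP on the set's geometries.

The optimised saddle point has O5-C1 at 1.52 Å and C2-C1 at 1.61 Å and C3-O5 at 1.98 Å at the transition state. For the bond to the cyano carbon, the forecast of 2.30 Å for C2-C1 is 0.69 Å longer than the calculated value. The forecast of 1.90 Å for C3-O5 is 0.08 Å shorter than the calculated value and counts as a hit.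

How far has each bond come? In bond-order terms, C2-C1 stands at 23% of its change in bond order, and C3-O5 stands at 58% of its change in bond order. The new bond is next: O5-C1 stands at 59% of its change in bond order. Comparing the two breaking bonds, the blind forecast that C2-C1 would be further along than C3-O5 at the transition state does not hold: at the transition state, C3-O5 is further along than C2-C1. As a whole, the saddle point is central.

How high is the barrier? The calculation finds a 70.2 kcal/mol barrier above the reactant. On this height, the blind forecast of 85.0 kcal/mol for the barrier lies 14.8 kcal/mol over the calculated value. The two sides are set against each other by a reaction energy that comes to 22.6 kcal/mol. For the back reaction there remains a reverse barrier above the separate products that comes to 47.6 kcal/mol.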